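The question asks which bonds change in the step `FC(F)(F)[C:4](C(F)(F)F)=[O+:5][O-:6].COC(=O)CC[OH:7]>>COC(=O)CC[O:7][C:4](C(F)(F)F)(C(F)(F)F)[O:5][OH:6]`, where its transition state lies, how high its barrier stands and what its reaction energy comes to.

In `[O-:6][O+:5]=[C:4](C(F)(F)F)C(F)(F)F`, C4 carries two trifluoromethyl groups and a double bond to O5. O5 bears a formal positive charge and is joined to O6, which bears a formal negative charge. C4 therefore has three neighbours on the left-hand side. In `COC(=O)CC[OH:7]`, O7 is the hydroxyl oxygen: it carries H7, and two methylene groups lead from it to the ester group. The ester group is drawn alike on both sides, and so are the two trifluoromethyl groups.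

The step drawn here, read from left to right, is an addition of the O-H bond of a single water or alcohol molecule across a carbonyl oxide, computed in the gas phase.

The drawn product `COC(=O)CC[O:7][C:4]([O:5][OH:6])(C(F)(F)F)C(F)(F)F` holds every atom of the two molecules. Two bonds form, C4-O7 and O6-H7, and one breaks, O7-H7. C4-O5 drops to a single bond. O5 stays joined to O6, the formal charges are gone, and C4 now has four neighbours: O5, O7 and the carbons of the two trifluoromethyl groups. H7 has moved from the oxygen of the alcohol to the outer oxygen of the former carbonyl oxide.

The drawing leaves the energies open, and the place of the transition state with them. Two conventions cover all that comes next. For the energies, unless something else is named, an energy here is an electronic energy at B3LYP-D3(BJ)/def2-SVP in the gas phase and a barrier is counted from the complex of the two partners. For the bonds, by bond order is meant the Wiberg bond order in the IAO basis, by charge the IAO charge.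

The atoms to watch along the path are C4, O7, O6 and H7: 5% of the way along the stretch of the path in which the bonds change, the electronic energy at B3LYP-D3(BJ)/def2-SVP in the gas phase lies 3.3 kcal/mol above the complex of the two partners; C4-O7 measures 2.16 Å (bond order 0.19), O6-H7 measures 2.08 Å (0.05), O7-H7 measures 0.99 Å (0.77).

Where does the transition state lie? The transition state is reached at 34% of the stretch of the path in which the bonds change.

How high is the barrier? The path itself has a 4.7 kcal/mol barrier in electronic energy above the complex of the two partners at B3LYP-D3(BJ)/def2-SVP in the gas phase. Beside it stands a 2.2 kcal/mol barrier in electronic energy above the complex of the two partners at ωB97M-V/def2-TZVP//B3LYP-D3(BJ)/def2-SVP in the gas phase.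

How far have C4-O7, O6-H7 and O7-H7 come at the transition state? At the transition state the three forming and breaking bonds stand, on average, at 20% of their change in bond order; under 40% counts as early and over 60% as late, so it is early; the per cent of the stretch measures something else, the place on the way. As for the shape of the path, along the path the bonds change in one stage.

The same three bonds, C4-O7, O6-H7 and O7-H7, are the ones to read once more on the far side of the barrier: 96% of the way along the stretch of the path in which the bonds change, the electronic energy at B3LYP-D3(BJ)/def2-SVP in the gas phase lies 32.6 kcal/mol below the complex of the two partners; C4-O7 measures 1.48 Å (bond order 0.93), O6-H7 measures 0.99 Å (0.76), O7-H7 measures 1.77 Å (0.07).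

The path goes on beyond the point at 96% of that stretch: the energy there is still 14.5 kcal/mol above the minimum at the product end of the path. The step as a whole comes out with a -47.1 kcal/mol reaction energy in electronic energy between the minima at the two ends of the path at B3LYP-D3(BJ)/def2-SVP in the gas phase.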